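On seeing `Fc1ccccc1[NH2+:3][BH3-:8].C1CC1[N:6]=[CH2:2]>>Fc1ccccc1[NH:3][BH2:8].C1CC1[NH:6][CH3:2]` the forecaster thought of a single cyclic move.

The step drawn here, read from left to right, is a transfer of two hydrogens from an amine borane to an imine.

Partner A is `[BH3-:8][NH2+:3]c1ccccc1F`, which bears N3, H3, B8 and H8, and partner B is `[CH2:2]=[N:6]C1CC1`, which bears C2 and N6.

In partner A, N3 carries the fluorinated ring, the boron and two hydrogens, one of them H3, and it bears the formal plus charge. B8 carries the formal minus charge and three hydrogens, one of them H8. In partner B, N6 carries the cyclopropyl group and a double bond to C2, which ends as a methylene group. Reading across the arrow, H3-N6 and H8-C2 form, H3-N3 and B8-H8 break, and C2-N6 drops to a single bond.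

The forecaster pictured H8 going over to C2 as a hydride and H3 going over to N6 as a proton. The forecaster reasoned that both products should be strongly bonded and the step clearly exothermic. The fluorinated ring should make H3 more acidic and should make H8 a little less hydridic. The forecaster judged C2 an exposed and very electrophilic acceptor. The cyclopropyl group should be mildly donating, and N6 should be a decent proton acceptor. The forecaster inferred that the transfer of H8 would be somewhat further on than the transfer of H3 at the transition state. B8-H8 should be well stretched, and H8 should have gone a good way toward C2. H3-N3 should be only modestly stretched, and H3 should still belong largely to N3. The forecaster concluded that a cyclic transfer onto so activated an imine should be relatively easy. The forecaster pictured one transfer as well along and the other as barely started, and it judged the transition state central overall.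

Now the computed structure. The saddle point carries a single imaginary frequency of 1134i cm-1, and the path runs in one stage.

For the carbon end of the hydrogen leaving boron, the calculation has H8-C2 at 1.11 Å at the product end of the path and H8-C2 at 1.84 Å at the transition state.

The forecast of 1.45 Å for H8-C2 proved 0.39 Å too short.

On the boron end, the optimised structure has B8-H8 at 1.22 Å at the reactant end of the path and B8-H8 at 1.30 Å at the transition state.

The nitrogen end comes next, with H3-N3 at 1.05 Å at the reactant end of the path and H3-N3 at 1.35 Å at the transition state.

The forecast of 1.15 Å for H3-N3 proved 0.20 Å too short.

The receiving nitrogen shows H3-N6 at 1.02 Å at the product end of the path and H3-N6 at 1.23 Å at the transition state.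

Lengths alone leave open how far each bond has come, and bond orders speak to that. Charges are IAO charges and bond orders are Wiberg bond orders in the IAO basis, at B3LYP-D3(BJ)/def2-SVP.

Around H3, the saddle point has an H3-N3 bond order of 0.38 at the transition state and an H3-N6 bond order of 0.50. Around H8, it has a B8-H8 bond order of 0.76 and an H8-C2 bond order of 0.18. Between the heavy atoms stand a C2-N6 bond order of 1.60 and a B8-N3 bond order of 0.89.

Put as progress, H3-N3 stands at 50% of its change in bond order, and H3-N6 stands at 48% of its change in bond order. On the other hydrogen, B8-H8 stands at 22% of its change in bond order, and H8-C2 stands at 19% of its change in bond order. The blind forecast that the transfer of H8 would be further on does not hold: the transfer of H3 is ahead. The four forming and breaking bonds have made 35% of their change in bond order on average.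

The blind forecast that the transition state would be central does not hold: the transition state is early.

Charge also moves between the molecules: partner A has taken up 0.14 e of charge at the transition state, and partner B has given up 0.14 e of charge at the transition state. As for the orbitals, the gap from the HOMO of partner B to the LUMO of partner A at B3LYP-D3(BJ)/def2-SVP, 5.9 eV, is smaller than the gap from the HOMO of partner A to the LUMO of partner B at B3LYP-D3(BJ)/def2-SVP, 7.0 eV.

Energies are the last question. Here the level is ωB97M-V/def2-TZVP//B3LYP-D3(BJ)/def2-SVP in the gas phase, energies are told in electronic energy with zero-point energy and a barrier is measured from the separated molecules, save where something else is named.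

Bending partner A into its shape at the saddle point costs an electronic distortion energy of partner A of 33.7 kcal/mol at B3LYP-D3(BJ)/def2-SVP in the gas phase. Partner B pays an electronic distortion energy of partner B of 4.9 kcal/mol at B3LYP-D3(BJ)/def2-SVP in the gas phase. Set against these stands an electronic interaction energy of -37.1 kcal/mol between the two distorted partners at the transition state at B3LYP-D3(BJ)/def2-SVP in the gas phase.

Across the whole step the calculation gives a reaction energy of -32.0 kcal/mol between the separate, relaxed molecules of the two sides, in electronic energy with zero-point energy at ωB97M-V/def2-TZVP//B3LYP-D3(BJ)/def2-SVP in the gas phase.

The step has a barrier that comes to 7.8 kcal/mol above the separated molecules, in electronic energy with zero-point energy at ωB97M-V/def2-TZVP//B3LYP-D3(BJ)/def2-SVP in the gas phase.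

The blind forecast of 18.0 kcal/mol for the barrier in electronic energy with zero-point energy above the separated molecules at ωB97M-V/def2-TZVP//B3LYP-D3(BJ)/def2-SVP in the gas phase proved 10.2 kcal/mol too high.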